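A: The forecaster thought at once of a shift of the ethyl group from nitrogen to the neighbouring carbon. The reaction as drawn is `C/[N:5]=[N+:9](\[CH2-:1])[CH2:6]C>>C/[N:5]=[N:9]\[CH2:1][CH2:6]C`.

B: Read me the structures before any reasoning.

A: In the reactant `[CH2-:1]/[N+:9]([CH2:6]C)=[N:5]\C`, N9 carries a formal positive charge and holds three partners: the methylene carbon C1 with its formal negative charge, the ethyl carbon C6, and N5. In the product `C[CH2:6][CH2:1]/[N:9]=[N:5]\C` no formal charge is drawn. C1-C6 forms and C6-N9 breaks. C1, N9 and C6 make a ring of three atoms at the transition state.

B: What did the forecaster make of that ring?

A: The forecaster pictured C6 held between its old and its new partner. It reasoned that a saturated carbon would have to keep bonding to both ends at once, and it thought this electronically awkward. The forecaster argued that neither C1 nor C6 carries a group that could ease the shift. The forecaster judged both methyl groups to be spectators. On the other side it reasoned that losing the formal charges should release much energy.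

B: And the geometry?

A: The forecaster reasoned that the energy release should keep the transition state from being late. It thought that the awkwardness of the shift would push C6 away from N9 while C6 would still stand off from C1. The forecaster concluded that the transition state would be central.

B: Then to the saddle point. What are the two distances?

A: The calculation gives lengths of 2.28 Å for C1-C6 and 2.05 Å for C6-N9 at the transition state.

B: Distances alone say nothing about bonding. What is the yardstick?

A: For what comes next, by bond order is meant the Wiberg bond order in the IAO basis, by charge the IAO charge, at B3LYP-D3(BJ)/def2-SVP on the data set's geometries. The calculation gives C1-C6 with a bond order of 0.39 at the transition state and C6-N9 with a bond order of 0.36. On how far each has come: C1-C6 has made 39% of its change in bond order, and C6-N9 has made 62% of its change in bond order.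

B: Which of the two stands further, then?

A: At the transition state, C6-N9 is further along than C1-C6. As a mean, on average the two forming and breaking bonds stand at 51% of their change in bond order at the transition state.

B: And the two bonds that stay in place?

A: The calculation gives C1-N9 with a bond order of 1.36 and N9-N5 with a bond order of 1.61.

B: Now the energies. Under which convention?

A: Throughout, the level is B3LYP-D3/TZVP in the gas phase and the energies are given in electronic energy, unless something else is named; a barrier is counted from the reactant as the data set optimised it on its own. The energies are the RGD1 data set's own, at B3LYP-D3/TZVP; the set assigned the saddle point to this reaction with a trained classifier and reports no path followed from it at a DFT level; bond orders and charges are ours, at B3LYP-D3(BJ)/def2-SVP on the data set's geometries.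

B: How high is the climb?

A: The calculation gives a barrier of 59.4 kcal/mol in electronic energy at B3LYP-D3/TZVP in the gas phase (above the reactant as the data set optimised it on its own).

B: And the balance between the two sides?

A: The calculation gives a reaction energy of -10.4 kcal/mol in electronic energy at B3LYP-D3/TZVP in the gas phase (between the molecules of the two sides, each as the data set optimised it on its own). For the back reaction it gives a reverse barrier of 69.8 kcal/mol in electronic energy at B3LYP-D3/TZVP in the gas phase (above the product as the data set optimised it on its own).

B: Go through the guesses one by one. The barrier?

A: On the barrier, the blind forecast of 25.0 kcal/mol for the barrier in electronic energy at B3LYP-D3/TZVP in the gas phase (above the reactant as the data set optimised it on its own) came out 34.4 kcal/mol too low.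

B: The forming bond?

A: On its length, the blind forecast of 2.10 Å for C1-C6 at the transition state came out 0.18 Å too short.

B: The breaking bond?

A: There, the forecast of 1.95 Å for C6-N9 came out 0.10 Å too short, which counts as a hit.

B: And the position of the transition state?

A: On that, the blind forecast that the transition state would be central holds: the transition state is central.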